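`C[C:4]#[N+:8][S-:5].CC(=O)c1ccc([C:9]#[CH:6])cc1`

The bonds to be made are C4-C9 and S5-C6, and the step that makes them is `C[C:4]#[N+:8][S-:5].CC(=O)c1ccc([C:9]#[CH:6])cc1>>CC(=O)c1ccc(-[c:9]2[c:4](C)[n:8][s:5][cH:6]2)cc1`.

As drawn, from left to right, this step is a 1,3-dipolar cycloaddition of a nitrile sulfide to an alkyne.

What is the molecule on the left that carries the sulfur? In `C[C:4]#[N+:8][S-:5]`, a methyl group stands on C4, C4 is triple-bonded to N8, and N8 is bonded to S5. N8 carries the formal positive charge and S5 the formal negative charge.

What is its partner? In `[CH:6]#[C:9]c1ccc(C(C)=O)cc1`, a triple bond joins C9 and C6. C9 is bonded to a benzene ring, and C6 carries one hydrogen. An acetyl group stands on that benzene ring, para to C9.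

Which end of the alkyne joins which end of the nitrile sulfide? C9, the carbon bearing the benzene ring, bonds to C4, the carbon bearing the methyl group. C6, the carbon bearing the hydrogen, bonds to S5.

What stands on the right? The single product, `CC(=O)c1ccc(-[c:9]2[cH:6][s:5][n:8][c:4]2C)cc1`, has a new five-membered ring, with C9, C4, N8, S5 and C6 in that order around it. N8 and S5 are neighbours in this ring, and neither is bonded to any atom outside it. The product is drawn with no formal charges.

Which bonds are gone? No link between two atoms is gone on the product side. C4-N8 and C9-C6, each triple on the left, stand as ring bonds on the right.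

A reaction energy is the difference between the separate, relaxed molecules of the two sides; the comparison is of electronic energies in the gas phase; only the level of the energy changes: the geometries are those of B3LYP-D3(BJ)/def2-SVP. This step's reaction energy is -78.6 kcal/mol at B3LYP-D3(BJ)/def2-SVP and -76.4 kcal/mol at B3LYP-D3(BJ)/def2-TZVP: a shift of +2.2 kcal/mol. Over 396 counted steps of this class, the median shift is +3.0 kcal/mol, with eight of ten between +1.8 kcal/mol and +4.3 kcal/mol; among those counted, this step lies inside that span. Given a further step of the class, add 3.0 kcal/mol to its reaction energy at B3LYP-D3(BJ)/def2-SVP to estimate the one at B3LYP-D3(BJ)/def2-TZVP, allowing 1.3 kcal/mol, that span's farthest reach from its median; what the margin covers is the shift's spread among the counted steps, not the error of either level. Applied to this step, the rule turns -78.6 kcal/mol into -75.6 kcal/mol (plus 3.0 kcal/mol); the calculation at B3LYP-D3(BJ)/def2-TZVP has -76.4 kcal/mol, 0.8 kcal/mol away, inside the margin.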